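`[CH2:7]=[CH:1][CH:2]=[CH2:5].FC[CH:6]=[O:3]>>FC[C@@H:6]1[CH2:7][CH:1]=[CH:2][CH2:5][O:3]1`

`COC/[CH:7]=[CH:1]/[CH:2]=[CH2:5].FC[CH:6]=[O:3]>>COC[C@H:7]1[CH:1]=[CH:2][CH2:5][O:3][C@@H:6]1CF`

One class holds both reactions shown: taken from left to right as drawn, either one is a hetero-Diels-Alder reaction of a diene with a heterodienophile.

One group separates the two reactions: in the hydrogen member C7 carries a hydrogen atom at the position where, in the methoxymethyl member, it carries a methoxymethyl group. The left-hand side of each reaction holds two molecules: a diene with the carbon chain C7, C1, C2, C5, and fluoroacetaldehyde, whose carbonyl group consists of C6 and O3. The right-hand side of each holds one molecule, a six-membered ring running through C7, C1, C2, C5, O3 and C6, with O3 as its one oxygen atom. In both members the right-hand side has two bonds that are absent on the left-hand side: C7-C6 forms and C5-O3 forms. The double bonds of the left-hand side are gone at C7-C1, C2-C5 and C6-O3, each of which drops to a single bond, and C1-C2 rises to a double bond. The changed group stands directly on an atom whose bonds change. On the left-hand side, that atom, C7, is a terminal carbon of the diene; on the right-hand side, it is a ring atom bonded to C1 and C6.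

Reaction energies are ranked with their signs, the more negative being the lower, and not ranked at 1.0 kcal/mol or less apart; neither the kind of energy nor the medium changes: each number is an electronic reaction energy in the gas phase; one definition serves both members: right-hand side less left-hand side, taken between the separate, relaxed molecules of the two sides; the structures of reactants and products were optimised once, at B3LYP-D3(BJ)/def2-SVP, and both levels use them. At B3LYP/def2-SVP the reaction energy of the hydrogen member is -24.7 kcal/mol and that of the methoxymethyl member -22.2 kcal/mol: a difference of 2.5 kcal/mol, and the hydrogen member lies lower. At B3LYP-D3(BJ)/def2-SVP, -30.0 kcal/mol is computed as the reaction energy of the hydrogen member, -29.4 kcal/mol as that of the methoxymethyl member; with a difference of 0.6 kcal/mol no lower member is named. On paper, the methoxymethyl member's reaction forwards and the hydrogen member's backwards add up to an exchange, whose energy is the methoxymethyl member's reaction energy less the hydrogen member's. The step from B3LYP/def2-SVP to B3LYP-D3(BJ)/def2-SVP changes the reaction energy of the hydrogen member by -5.3 kcal/mol and that of the methoxymethyl member by -7.2 kcal/mol: the difference goes from +2.5 kcal/mol to +0.6 kcal/mol, a change of 1.9 kcal/mol. In this class, where 1,499 pairs of 1,358 reactions are counted, 0.4 kcal/mol is the median size of a difference's change, 6.8 kcal/mol that of a reaction energy's shift; in eight pairs out of ten the change is 1.3 kcal/mol or less; 1,148 pairs can be ranked at B3LYP/def2-SVP, and at B3LYP-D3(BJ)/def2-SVP the ranking is unchanged in 1,013, reversed in 6 and lost, as too close, in 129; this pair was itself counted for the class. For a pair of the class that was not counted, estimate the difference at B3LYP-D3(BJ)/def2-SVP by the one at B3LYP/def2-SVP; eight times out of ten the two lie within 1.3 kcal/mol; the lower member stays the lower in 1,013 of 1,148 pairs that can be ranked; single reaction energies are shifted at least twice as much, 6.8 kcal/mol against 0.4 kcal/mol in the median; what is measured is the change of level, not the error of either level. The rule, applied to this pair, misses by 1.9 kcal/mol, outside the 1.3 kcal/mol allowed; the hydrogen member lies lower at B3LYP/def2-SVP, while at B3LYP-D3(BJ)/def2-SVP no lower member can be named.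

How often such an estimate holds was counted on some computed cases of the class; for further cases it may hold less often.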